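`O=[C:4]1[CH2:1]/[C:3](=C/c2ccncc2)[O:2]1`

C1-C4, O2-C3, C1-C3 and C4-O2 are the four bonds that change in `O=[C:4]1[CH2:1]/[C:3](=C/c2ccncc2)[O:2]1>>O=[C:4]=[O:2].C(c1ccncc1)=[C:3]=[CH2:1]`. The step drawn here, read from left to right, is a loss of carbon dioxide from a 4-alkylidene beta-lactone to an allene.

What is the reactant? It is a four-membered ring of C1, C3, O2 and C4. C4 is the carbonyl carbon of the lactone: it carries a doubly bonded oxygen outside the ring and has single bonds to the ring oxygen O2 and to C1. C1 is a methylene carbon with two hydrogens, and its other neighbour is C3.

What sits on C3? This ring carbon is bonded to O2 and C1, and it carries a carbon-carbon double bond to a methine carbon outside the ring. That methine carbon bears one hydrogen and a pyridine ring, attached through the ring carbon opposite the pyridine nitrogen.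

Which bonds are lost? C1-C4 breaks and O2-C3 breaks. These two stand opposite each other in the four-membered ring, so the ring is cut into two pairs of atoms: C1 with C3, and C4 with O2.

What happens within each pair? C1-C3 rises to a double bond, and C4-O2 rises to a double bond. Each pair is bonded in the reactant, so the step joins no atoms that were apart.

What is new in the products? C4 now stands between two doubly bonded oxygens in carbon dioxide, `O=C=O`. C3 now stands between C1 and the methine carbon in the allene `C=C=Cc1ccncc1`, with a double bond to each.

The geometries come from B3LYP-D3(BJ)/def2-SVP; the barriers, electronic energies in the gas phase, count from the reactant at its lowest located minimum. Between M06-2X/def2-TZVP and ωB97M-V/def2-TZVP this step's barrier moves by -1.0 kcal/mol: from 54.6 kcal/mol to 53.6 kcal/mol. The class's own record, 39 steps computed alike: a median move of -1.1 kcal/mol, eight of ten from -1.4 kcal/mol to -0.8 kcal/mol: this step lies inside that span. What to allow for on a next step of this class computed alike: 0.3 kcal/mol around the barrier at M06-2X/def2-TZVP with the class's median added, as in eight of ten or more of these steps. For this step too the sum came within the allowance: 53.5 kcal/mol, 0.1 kcal/mol from its barrier at ωB97M-V/def2-TZVP; without the median added the miss is 1.0 kcal/mol; this step is one of the 39 steps counted.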